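On seeing `COC(C[N:6](C)C)OC.N#C[CH2:3][Br:2]>>COC(C[N+:6](C)(C)[CH2:3]C#N)OC.[Br-:2]`, the forecaster thought that N6 should attack C3 and drive out Br2. As drawn, from left to right, this step is a Menshutkin reaction (an amine with an alkyl halide). Partner A is `COC(C[N:6](C)C)OC`, which bears N6, and partner B is `N#C[CH2:3][Br:2]`, which bears Br2 and C3.

I read the drawing slowly. N6 carries two methyl groups and a methylene group. That methylene is joined to a carbon with two methoxy groups. C3 carries Br2 and a cyano group. N6-C3 forms. C3-Br2 breaks.

Now I retell the forecast, one step at a time. The forecaster reasoned that the methoxy oxygens would stand too far from N6 to conjugate with its lone pair. The forecaster judged that N6 would behave as an ordinary trialkylamine. It reasoned that the cyano group should activate C3. It expected bromide to leave easily. The forecaster thought the polar medium should stabilise the charge-separated transition state. It expected the barrier to carry the cost of charge separation all the same. The forecaster expected C3-Br2 to be stretched at the transition state. It expected N6-C3 to be still long there. The forecaster reasoned that both bonds would have moved by a similar fraction, and that the transition state should be central.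

I leave those thoughts there and turn to the calculation. I fix my order: geometry, then bond orders, then energies. The path runs in one stage.

Two bonds change, so I need two lengths. I start with the bond that breaks. The optimised structures have C3-Br2 measuring 1.99 Å at the reactant end of the path and C3-Br2 measuring 2.41 Å at the transition state. The forecast of 2.42 Å for C3-Br2 came out 0.01 Å too long, which counts as a hit.

Then the bond that forms. The optimised saddle structure has N6-C3 measuring 2.24 Å. The forecast of 2.08 Å for N6-C3 came out 0.16 Å too short. I also note N6-C3 measuring 1.51 Å at the product end of the path.

One more geometric number remains, the angle at the central carbon. The three reacting atoms span an angle N6-C3-Br2 of 171° at the transition state.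

How far have the bonds come? Bond orders are Wiberg bond orders in the IAO basis and charges are IAO charges. The calculation has N6-C3 with a bond order of 0.30 at the transition state and C3-Br2 with a bond order of 0.52. N6-C3 has covered 31% of the way to its product bond order, and C3-Br2 has covered 46% of the way to its product bond order. The two forming and breaking bonds have made 39% of their change in bond order on average. Beside these stands a synchronicity of 0.81 at the transition state. The blind forecast that the transition state would be central does not hold: this is an early transition state.

Charge is my next stop. Partner A has given up 0.34 e of charge at the transition state, and partner B has taken up 0.34 e of charge at the transition state.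

Energies now, and I keep them for the end. Barriers are counted from the separated molecules; the geometries were optimised in that medium too; unless something else is named they are given in electronic energy, in a conductor-like polarizable continuum model of acetonitrile, at B3LYP-D3(BJ)/ma-def2-SVP (with p functions on hydrogen).

I look at each partner alone. The electronic distortion energy of partner B at B3LYP-D3(BJ)/ma-def2-SVP (with p functions on hydrogen) in a conductor-like polarizable continuum model of acetonitrile, 19.5 kcal/mol, is larger than that of partner A, 0.8 kcal/mol. Then I look at the energy between them, and I find an electronic interaction energy of -17.7 kcal/mol between the two distorted partners at the transition state at B3LYP-D3(BJ)/ma-def2-SVP (with p functions on hydrogen) in a conductor-like polarizable continuum model of acetonitrile.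

What about the two sides as drawn? The relaxed molecules give a reaction energy in electronic energy between the separate, relaxed molecules of the two sides at B3LYP-D3(BJ)/ma-def2-SVP (with p functions on hydrogen) in a conductor-like polarizable continuum model of acetonitrile that comes to -23.5 kcal/mol.

Next I ask what the continuum does to the climb. Going from the gas phase to a conductor-like polarizable continuum model of acetonitrile at B3LYP-D3(BJ)/ma-def2-SVP (with p functions on hydrogen), both on the geometries optimised in a conductor-like polarizable continuum model of acetonitrile, in electronic energy, lowers the barrier, counted from the separated molecules, by 4.9 kcal/mol.

How high is the barrier? I line up the values one by one, on the same geometries. I note a barrier in electronic energy above the separated molecules at ωB97X-D/def2-TZVP//B3LYP-D3(BJ)/ma-def2-SVP (with p functions on hydrogen) in a conductor-like polarizable continuum model of acetonitrile that comes to 11.0 kcal/mol. Then comes a barrier in electronic energy above the separated molecules at PBE0-D3(BJ)/def2-TZVP//B3LYP-D3(BJ)/ma-def2-SVP (with p functions on hydrogen) in a conductor-like polarizable continuum model of acetonitrile that comes to 7.3 kcal/mol. Next stands a barrier in electronic energy above the separated molecules at B3LYP-D3(BJ)/def2-TZVP//B3LYP-D3(BJ)/ma-def2-SVP (with p functions on hydrogen) in a conductor-like polarizable continuum model of acetonitrile that comes to 4.0 kcal/mol. Last on my list stands a barrier in electronic energy above the separated molecules at B3LYP-D3(BJ)/ma-def2-SVP (with p functions on hydrogen) in a conductor-like polarizable continuum model of acetonitrile that comes to 2.7 kcal/mol. The blind forecast of 22.0 kcal/mol for the barrier in electronic energy above the separated molecules at B3LYP-D3(BJ)/ma-def2-SVP (with p functions on hydrogen) in a conductor-like polarizable continuum model of acetonitrile came out 19.3 kcal/mol too high.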